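Look at the reacting atoms in `CC(C)[C:1]#[CH:8].C[B:5](Cl)[Cl:3]>>CC(C)/[C:1](=[CH:8]/[B:5](C)Cl)[Cl:3]`: C1 carries an isopropyl group, C8 carries a hydrogen, and B5 carries a methyl group and two chlorines, one of them Cl3. As drawn, from left to right, this step is a haloboration of an alkyne, boron and the halogen adding to one side over four centres. What are the molecules? On the left stand two of them: the alkyne `[CH:8]#[C:1]C(C)C`, whose triple bond joins C1 and C8, and the boron compound `C[B:5](Cl)[Cl:3]`. On the right stands one, the alkene `C[B:5](Cl)/[CH:8]=[C:1](\[Cl:3])C(C)C`. Which bonds are new there? Two: C8-B5, at the alkyne end with the hydrogen, and C1-Cl3, at the end with the isopropyl group. Which bond is gone? B5-Cl3. The link C8-C1, triple on the left, is a double bond on the right. How do the new partners stand across that double bond? As drawn, B5 and Cl3 stand on the same side of it, and the isopropyl group stands opposite B5.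

In this class two molecules become one; a single level serves throughout, B3LYP-D3(BJ)/def2-SVP in the gas phase, for geometries and harmonic frequencies too; a reaction energy here is the product side's energy less the reactant side's, taken between the separate, relaxed molecules of the two sides; 298.15 K, every species an ideal gas at 1 atm. In electronic energy the reaction energy is -21.9 kcal/mol, in free energy -6.6 kcal/mol: this step's correction comes to +15.3 kcal/mol. Two molecules end as one, so free motion has turned into vibration: the entropy term alone comes to +12.9 kcal/mol; the remaining +2.4 kcal/mol of the correction comes from zero-point energy and thermal enthalpy. Class aside, over 22,021 computed steps in which two molecules become one, none larger than 28 non-hydrogen atoms, the median of the corrections is +18.1 kcal/mol and four in five fall between +16.1 kcal/mol and +19.7 kcal/mol; where no class is known, add 18.1 kcal/mol to the electronic reaction energy and keep a margin of 2.0 kcal/mol. The margin is too narrow for some kinds of joining, though, whose correction is only about 15 kcal/mol. Among 62 counted steps of this class the median correction is +13.7 kcal/mol; +12.6 kcal/mol to +14.6 kcal/mol holds four in five; the step told here stands over that range. On a further step of the class the estimate of the reaction energy in free energy is its electronic reaction energy plus 13.7 kcal/mol, give or take 1.1 kcal/mol (how far that range reaches from its median); the margins told here describe the correction's spread, not the reaction energy's accuracy. Here the rule by the count of molecules yields -3.8 kcal/mol and the calculation -6.6 kcal/mol: a gap of 2.8 kcal/mol, outside that rule's margin of 2.0 kcal/mol. The class's rule yields -21.9 kcal/mol plus 13.7 kcal/mol, that is -8.2 kcal/mol, and leaves 1.6 kcal/mol to the computed -6.6 kcal/mol: outside the class's margin of 1.1 kcal/mol; on this step the class's rule is the closer of the two.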